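`O=C1CC[N+:6](=[CH2:3])[N-:2]1.Brc1ccc([C:8]#[CH:9])cc1`

Look first at what sits around the reacting atoms. The left-hand molecule is a five-membered ring holding two nitrogens. A carbonyl group sits directly on N2, which carries the formal negative charge. N2 is bonded to N6, which carries the formal positive charge and a methylene end, C3, joined to it by a double bond. The other molecule is a terminal alkyne: C9 carries a hydrogen and C8 carries a para-bromophenyl ring. The reaction as drawn is `O=C1CC[N+:6](=[CH2:3])[N-:2]1.Brc1ccc([C:8]#[CH:9])cc1>>O=C1CC[N:6]2[CH2:3][C:8](c3ccc(Br)cc3)=[CH:9][N:2]12`. The step drawn here, read from left to right, is a 1,3-dipolar cycloaddition of an azomethine imine to an alkyne. Two bonds form, C3-C8 and N2-C9, while C3-N6 drops to a single bond and C8-C9 drops to a double bond. The drawn product holds two five-membered rings that share the two nitrogens.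

The forecaster reasoned that the carbonyl group on N2 would spread out its negative charge and make the ring partner less reactive. It reasoned that the bromine would lower the alkyne orbitals slightly and take a little off the climb. The stiff linear alkyne would also have to bend toward its product geometry, and that bending should cost energy. The forecaster expected a strongly exothermic step because one alkyne pi bond and the dipole would become two single bonds. It also expected the new double bond to stay conjugated with the aryl ring.

How high is the climb, then? Energies are given in electronic energy at ωB97M-V/def2-TZVP//B3LYP-D3(BJ)/def2-SVP in the gas phase and a barrier is counted from the separated molecules, unless something else is named. The calculation gives a 10.5 kcal/mol barrier in electronic energy above the separated molecules at ωB97M-V/def2-TZVP//B3LYP-D3(BJ)/def2-SVP in the gas phase. The blind forecast of 15.0 kcal/mol for the barrier in electronic energy above the separated molecules at ωB97M-V/def2-TZVP//B3LYP-D3(BJ)/def2-SVP in the gas phase came out 4.5 kcal/mol too high.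

Now for the kinds of energy, starting from that bare electronic figure. Zero-point energy brings an 11.5 kcal/mol barrier in electronic energy with zero-point energy above the separated molecules at ωB97M-V/def2-TZVP//B3LYP-D3(BJ)/def2-SVP in the gas phase. Enthalpy comes in with an 11.1 kcal/mol barrier in enthalpy above the separated molecules at ωB97M-V/def2-TZVP//B3LYP-D3(BJ)/def2-SVP in the gas phase. Free energy then stands at a 23.1 kcal/mol barrier in free energy (harmonic, 1 atm) above the separated molecules at ωB97M-V/def2-TZVP//B3LYP-D3(BJ)/def2-SVP in the gas phase. The low modes after Grimme give a 24.6 kcal/mol barrier in free energy (low modes after Grimme, 1 atm) above the separated molecules at ωB97M-V/def2-TZVP//B3LYP-D3(BJ)/def2-SVP in the gas phase. The standard state of a free energy for dissolved species is the reference concentration at which every species is counted, in place of a reference pressure of a gas. On that footing the harmonic treatment gives a 21.2 kcal/mol barrier in free energy (harmonic, 1 M) above the separated molecules at ωB97M-V/def2-TZVP//B3LYP-D3(BJ)/def2-SVP in the gas phase, and the Grimme treatment gives a 22.7 kcal/mol barrier in free energy (low modes after Grimme, 1 M) above the separated molecules at ωB97M-V/def2-TZVP//B3LYP-D3(BJ)/def2-SVP in the gas phase.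

So far the count has started from the separated molecules. The path also has a minimum at its reactant end, the complex of the two partners, and the count can start there. That start yields a 19.6 kcal/mol barrier in electronic energy above the complex of the two partners at ωB97M-V/def2-TZVP//B3LYP-D3(BJ)/def2-SVP in the gas phase. On the free-energy side, the same start yields a 20.9 kcal/mol barrier in free energy (harmonic, 1 M) above the complex of the two partners at ωB97M-V/def2-TZVP//B3LYP-D3(BJ)/def2-SVP in the gas phase. Counted from the complex of the two partners the barrier in electronic energy at B3LYP-D3(BJ)/def2-SVP in the gas phase is 11.0 kcal/mol higher than counted from the separated molecules. Keep basis-set superposition in mind: with a double-zeta basis, partners that sit close use each other's basis functions, so the complex and the saddle point both come out a few kcal/mol too low relative to the separated molecules.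

On where the step leads, the blind forecast of -45.0 kcal/mol for the reaction energy in electronic energy between the separate, relaxed molecules of the two sides at ωB97M-V/def2-TZVP//B3LYP-D3(BJ)/def2-SVP in the gas phase came out 14.3 kcal/mol too high. The step comes to a -59.3 kcal/mol reaction energy in electronic energy between the separate, relaxed molecules of the two sides at ωB97M-V/def2-TZVP//B3LYP-D3(BJ)/def2-SVP in the gas phase. The path shows a -50.1 kcal/mol reaction energy in electronic energy between the minima at the two ends of the path at ωB97M-V/def2-TZVP//B3LYP-D3(BJ)/def2-SVP in the gas phase. Its counterpart is a -51.3 kcal/mol reaction energy in electronic energy between the minima at the two ends of the path at B3LYP-D3(BJ)/def2-SVP in the gas phase.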